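`[H]/[N:8]=[CH:9]/O.C=[C:3]=[CH:6][CH2:1]N`

One molecule has a hydroxyl group and one hydrogen on C9 and one hydrogen on N8, the two atoms of its carbon-nitrogen double bond; the other has an amino group and two hydrogens on C1, which stands next to an allene unit: `[H]/[N:8]=[CH:9]/O.C=[C:3]=[CH:6][CH2:1]N>>C=[C:3](/[CH:6]=[CH:1]\N)[CH:9](O)[NH2:8]`. The steps classed with this one are steps that start from two molecules, taken from a public data set and computed anew; they share one pattern of bonds with it: a carbon-carbon bond forms, a hydrogen-nitrogen bond forms, a carbon-hydrogen bond breaks, a carbon-carbon single bond becomes a double bond, a carbon-carbon double bond becomes a single bond and a carbon-nitrogen double bond becomes a single bond. Membership goes by the changing bonds and by which of them share an atom, not by what else the molecules bear; the largest member has 10 non-hydrogen atoms. In `C=[C:3]=[CH:6][CH2:1]N` the allene unit runs from a methylene end through C3 to C6, and C6 carries one hydrogen and C1. C3, the central allene carbon, bears no hydrogen, and it is the atom that C9 of `[H]/[N:8]=[CH:9]/O` bonds to: the new bond C9-C3 forms. H1 is one of the two hydrogens on C1: the bond C1-H1 breaks and the new bond N8-H1 forms. Of the three bonds that change order, C3-C6 drops to a single bond, C6-C1 rises to a double bond and C9-N8 drops to a single bond. At the saddle point the reacting atoms C3, C6, C1, H1, N8 and C9 form a ring of six atoms. In the product `C=[C:3](/[CH:6]=[CH:1]\N)[CH:9]([NH2:8])O`, C3 bears the methylene end, C6 and C9; C9 bears the hydroxyl group, one hydrogen and N8; N8 bears two hydrogens; and C1 bears the amino group and one hydrogen. In this class two molecules meet at the saddle point; its barriers here are measured from the separated molecules, at B3LYP-D3(BJ)/def2-SVP, on that level's own geometries and harmonic frequencies, each gas ideal at 1 atm, 298.15 K. A Gibbs free energy of activation adds to the electronic barrier the changes in zero-point energy, thermal enthalpy and, times minus the temperature, entropy. In free energy the barrier of this step reads 36.3 kcal/mol, in electronic energy 24.4 kcal/mol: they differ by the correction, +11.9 kcal/mol. +13.8 kcal/mol is the entropy term by itself: where two molecules moved and turned freely, one unit does so at the saddle point, and the rest has become vibration. Four in five of 34 counted steps of the class show a correction from +10.7 kcal/mol to +12.2 kcal/mol, median +11.7 kcal/mol; this step's correction lies inside that range. With only the electronic barrier of a further step in hand: add 11.7 kcal/mol, keep 1.0 kcal/mol as margin; at least four of five counted steps lay inside. This step's own sum, 36.1 kcal/mol, misses the computed 36.3 kcal/mol by 0.2 kcal/mol: inside the margin. This step's electronic barrier is better taken from ωB97M-V/def2-TZVP, which on the same geometries gives 37.5 kcal/mol.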